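In `CC(=O)/[C:8](C)=[S+:9]/[O-:4].c1coc(C[C:1]#[CH:3])n1>>CC(=O)[C@:8]1(C)[S:9][O:4][CH:3]=[C:1]1Cc1ncco1`, two bonds have to form: C8-C1 and O4-C3. As drawn, C8-S9 drops to a single bond and the triple bond C1-C3 becomes a double bond. As drawn, from left to right, this step is a 1,3-dipolar cycloaddition of a sulfine (a thiocarbonyl oxide) to an alkyne. This sulfine has two forms, and this step starts from the one with the larger group on carbon across from the oxygen; its barrier and reaction energy count from that form alone.

Of the two molecules, partner A is `CC(=O)/[C:8](C)=[S+:9]/[O-:4]`, which bears O4, C8 and S9, and partner B is `[CH:3]#[C:1]Cc1ncco1`, which bears C1 and C3. C8 carries a methyl group and an acetyl group, and S9 links it to O4. C1 carries a methylene group that leads to an oxazole ring, while C3 carries a hydrogen. The product holds a ring of five atoms. What do the two new bonds look like at the saddle point, and what does it cost each partner to take that shape?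

How long are the two new bonds there? The optimised structure has C8-C1 at 2.32 Å and O4-C3 at 2.03 Å at the transition state. Set beside these stand C8-C1 at 1.53 Å at the product end of the path and O4-C3 at 1.36 Å.

Next comes the bonding itself: bond orders are Wiberg bond orders in the IAO basis, at B3LYP-D3(BJ)/def2-SVP. How far has each new bond come? The calculation finds a bond order of 0.30 for C8-C1 at the transition state and a bond order of 0.36 for O4-C3. C8-C1 has covered 30% of the way to its product bond order, and O4-C3 has covered 33% of the way to its product bond order. Which of the two stands further along? O4-C3 and C8-C1 are about equally far along at the transition state.

What of the bonds of the old framework? This structure shows a bond order of 1.28 for C8-S9 at the transition state, a bond order of 2.45 for C1-C3 and a bond order of 1.14 for S9-O4.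

Where between reactant and product does the saddle point lie? The transition state is early, and the path has a single stage. The motion across it has a single imaginary frequency of 478i cm-1. C8-C1 makes up 49% of the stretching of the two forming bonds in the imaginary mode, and O4-C3 makes up 51% of the stretching of the two forming bonds in the imaginary mode.

Now for the energies: the level is ωB97M-V/def2-TZVP//B3LYP-D3(BJ)/def2-SVP in the gas phase, the energies are given in electronic energy and a barrier is counted from the complex of the two partners, unless something else is named. How high is the climb? The calculation gives a barrier that comes to 31.4 kcal/mol above the complex of the two partners, in electronic energy at ωB97M-V/def2-TZVP//B3LYP-D3(BJ)/def2-SVP in the gas phase.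

What does it cost to bend each partner into shape, and what comes back once they meet? The 16.9 kcal/mol of electronic energy to distort partner A, the 12.3 kcal/mol of electronic energy to distort partner B and the electronic interaction energy of -17.5 kcal/mol between them add up to the barrier of 11.7 kcal/mol in electronic energy above the separated molecules at B3LYP-D3(BJ)/def2-SVP in the gas phase.

Which pair of frontier orbitals lies closer across the two partners? The gap from the HOMO of partner B to the LUMO of partner A at B3LYP-D3(BJ)/def2-SVP, 3.7 eV, is smaller than the gap from the HOMO of partner A to the LUMO of partner B at B3LYP-D3(BJ)/def2-SVP, 7.0 eV.

Where does the step end once the ring has closed? The path closes with a -43.3 kcal/mol reaction energy between the minima at the two ends of the path, in electronic energy at ωB97M-V/def2-TZVP//B3LYP-D3(BJ)/def2-SVP in the gas phase.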